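`C[n:1]1[n:5][c:3](C2OCCO2)[o:7][c:2]1=O`

C3-O7 and N1-C2 are the two bonds to find in the reaction as drawn, `C[n:1]1[n:5][c:3](C2OCCO2)[o:7][c:2]1=O>>C[N-:1][N+:5]#[C:3]C1OCCO1.O=[C:2]=[O:7]`. As drawn, from left to right, this step is a loss of carbon dioxide from a 1,3,4-oxadiazol-2(3H)-one to a nitrile imine.

The reactant `C[n:1]1[n:5][c:3](C2OCCO2)[o:7][c:2]1=O` is built on a five-membered ring of N1, N5, C3, O7 and C2, and as drawn it carries no formal charge. N1 is joined to N5 and C2 within the ring and bears a methyl group outside it. N5 stands between N1 and C3 and has no substituent. C3 stands between N5 and O7 and bears a dioxolane ring, a saturated five-membered ring of two oxygen atoms, two methylene groups and the carbon between the two oxygens, through which it is attached. O7 links C3 to C2. C2 completes the ring back to N1 and holds a carbonyl oxygen that has no label. Neither the methyl group nor the dioxolane ring has a bond that changes in this step.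

The ring opens at two places: C3-O7 breaks, and N1-C2 breaks. This separates the unit of C2, O7 and the carbonyl oxygen from the three atoms N1, N5 and C3. C2-O7 rises to a double bond, and C2 now bears two doubly bonded oxygen atoms in carbon dioxide, `O=C=O`. C3-N5 rises to a triple bond in the open chain `C[N-:1][N+:5]#[C:3]C1OCCO1`, where N5 bears a formal positive charge and N1, still holding its methyl group, a formal negative charge.

Counted from the reactant at its lowest located minimum: electronic energies, gas phase, geometries from B3LYP-D3(BJ)/def2-SVP throughout. Between M06-2X/def2-TZVP and ωB97M-V/def2-TZVP this step's barrier moves by +0.9 kcal/mol: from 59.7 kcal/mol to 60.6 kcal/mol. Over 82 steps of the class, computed alike, that change has a median of +0.8 kcal/mol; its middle eight tenths run from +0.5 kcal/mol to +1.4 kcal/mol: this step lies inside that span. A next step of this class computed alike: its barrier at M06-2X/def2-TZVP plus the class's median, give or take 0.6 kcal/mol, is what to expect at ωB97M-V/def2-TZVP: it held in eight of ten or more of these steps. This step's own sum, 60.5 kcal/mol, misses its barrier at ωB97M-V/def2-TZVP by 0.1 kcal/mol: within the allowance; without the median added the miss is 0.9 kcal/mol; this step is one of the 82 steps counted.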